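Start from the drawing, `CC(=O)/[CH:4]=[CH:7]/[CH:8]=[CH2:3].CCOC[CH:2]=[O:6]>>CCOC[C@H:2]1[C@@H:4](C(C)=O)[CH:7]=[CH:8][CH2:3][O:6]1`: C4 carries the acetyl group, C3 is a bare methylene end, C2 is the aldehyde carbon with the ethoxymethyl chain on it, and O6 is the aldehyde oxygen. C4-C2 and C3-O6 form, so a ring of six atoms closes. C2-O6 drops to a single bond, C4-C7 and C8-C3 drop to single bonds, and C7-C8 rises to a double bond.

As drawn, from left to right, this step is a hetero-Diels-Alder reaction of a diene with a heterodienophile.

The forecaster judged the electronic match poor. It reasoned that the aldehyde oxygen would be only weakly nucleophilic. It thought the acetyl group on C4 would drain electron density from the diene. The forecaster assumed that neither partner would be activated without an acid to polarise the carbonyl. It reasoned that the gas phase would offer no stabilisation of a polarised transition state. For the overall energy, the forecaster reasoned that trading a carbon-oxygen pi bond and a carbon-carbon pi bond for two sigma bonds would run downhill. It expected less gain than in an all-carbon case from the strong carbonyl pi bond. It expected the acetyl group to lose its conjugation with the diene at saturated C4.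

Convention for these notes: unless something else is named, an energy here is an electronic energy at ωB97M-V/def2-TZVP on geometries from B3LYP-D3(BJ)/def2-SVP in the gas phase and a barrier is counted from the separated molecules. The saddle point stands at a barrier that comes to 23.0 kcal/mol above the separated molecules, in electronic energy at ωB97M-V/def2-TZVP//B3LYP-D3(BJ)/def2-SVP in the gas phase. The blind forecast of 29.0 kcal/mol for the barrier in electronic energy above the separated molecules at ωB97M-V/def2-TZVP//B3LYP-D3(BJ)/def2-SVP in the gas phase came out 6.0 kcal/mol too high.

Now the kinds of energy. Zero-point energy brings a barrier that comes to 26.2 kcal/mol above the separated molecules, in electronic energy with zero-point energy at ωB97M-V/def2-TZVP//B3LYP-D3(BJ)/def2-SVP in the gas phase. Enthalpy brings a barrier that comes to 24.7 kcal/mol above the separated molecules, in enthalpy at ωB97M-V/def2-TZVP//B3LYP-D3(BJ)/def2-SVP in the gas phase. The free energy of activation is the difference in free energy between the saddle point and the separated reactants, the quantity that enters the rate constant. Here the calculation has a barrier that comes to 41.4 kcal/mol above the separated molecules, in free energy (harmonic, 1 atm) at ωB97M-V/def2-TZVP//B3LYP-D3(BJ)/def2-SVP in the gas phase. Treating the low modes separately yields a barrier that comes to 41.5 kcal/mol above the separated molecules, in free energy (low modes after Grimme, 1 atm) at ωB97M-V/def2-TZVP//B3LYP-D3(BJ)/def2-SVP in the gas phase. Changing the standard state yields a barrier that comes to 39.6 kcal/mol above the separated molecules, in free energy (harmonic, 1 M) at ωB97M-V/def2-TZVP//B3LYP-D3(BJ)/def2-SVP in the gas phase. With both changes, the saddle point stands at a barrier that comes to 39.6 kcal/mol above the separated molecules, in free energy (low modes after Grimme, 1 M) at ωB97M-V/def2-TZVP//B3LYP-D3(BJ)/def2-SVP in the gas phase.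

Now the levels of theory: on the geometries optimised at B3LYP-D3(BJ)/def2-SVP, the saddle point's and those of the minima on both sides, the barrier in electronic energy above the separated molecules in the gas phase comes to 16.3 kcal/mol at B3LYP-D3(BJ)/def2-SVP, 28.7 kcal/mol at B3LYP/6-31G(d), 14.6 kcal/mol at PBE0-D3(BJ)/def2-SVP, 25.1 kcal/mol at ωB97X-D/def2-TZVP and 23.0 kcal/mol at ωB97M-V/def2-TZVP. Taking them one at a time, going from B3LYP-D3(BJ)/def2-SVP to B3LYP/6-31G(d)//B3LYP-D3(BJ)/def2-SVP, in electronic energy in the gas phase, raises the barrier, counted from the separated molecules, by 12.4 kcal/mol. Next, going from B3LYP-D3(BJ)/def2-SVP to ωB97X-D/def2-TZVP//B3LYP-D3(BJ)/def2-SVP, in electronic energy in the gas phase, raises the barrier, counted from the separated molecules, by 8.8 kcal/mol. Then, going from B3LYP-D3(BJ)/def2-SVP to PBE0-D3(BJ)/def2-SVP//B3LYP-D3(BJ)/def2-SVP, in electronic energy in the gas phase, lowers the barrier, counted from the separated molecules, by 1.7 kcal/mol.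

Continuum solvent comes last: at B3LYP-D3(BJ)/def2-SVP, in electronic energy, a conductor-like polarizable continuum model of toluene in place of the gas phase raises the barrier, counted from the separated molecules, by 1.3 kcal/mol. Likewise, at B3LYP-D3(BJ)/def2-SVP, in electronic energy, the SMD (solvation model based on density) continuum model of toluene in place of the gas phase raises the barrier, counted from the separated molecules, by 2.0 kcal/mol. Also, at B3LYP-D3(BJ)/def2-SVP, in electronic energy, a conductor-like polarizable continuum model of acetonitrile in place of the gas phase raises the barrier, counted from the separated molecules, by 2.4 kcal/mol. And finally, at B3LYP-D3(BJ)/def2-SVP, in electronic energy, the SMD (solvation model based on density) continuum model of acetonitrile in place of the gas phase raises the barrier, counted from the separated molecules, by 2.3 kcal/mol.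

The path ends with a reaction energy of -18.4 kcal/mol between the minima at the two ends of the path, in electronic energy at ωB97M-V/def2-TZVP//B3LYP-D3(BJ)/def2-SVP in the gas phase. The same path carries a reaction energy of -15.4 kcal/mol between the minima at the two ends of the path, in electronic energy at B3LYP-D3(BJ)/def2-SVP in the gas phase. The calculation also has a reaction energy of -25.8 kcal/mol between the separate, relaxed molecules of the two sides, in electronic energy at ωB97M-V/def2-TZVP//B3LYP-D3(BJ)/def2-SVP in the gas phase. As for where the step lands, the blind forecast of -13.0 kcal/mol for the reaction energy in electronic energy between the separate, relaxed molecules of the two sides at ωB97M-V/def2-TZVP//B3LYP-D3(BJ)/def2-SVP in the gas phase came out 12.8 kcal/mol too high.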